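`C/[N:8]=[N+:7](\C)[N-:6]C(=O)C(F)(F)F.C[C:4]#[C:9]c1ncco1`

Two methyl groups and one trifluoroacetyl group sit on the three-nitrogen chain of the first reactant. At one terminus, N8 carries a methyl group and is doubly bonded to the central atom N7. N7 carries the second methyl group and the formal positive charge. At the other terminus, N6 carries the formal negative charge and is bonded to the carbonyl carbon of the trifluoroacetyl group. The second reactant is an alkyne with two different ends: C4 bears a methyl group, and C9 bears an oxazole ring, joined through the ring carbon that lies between the ring nitrogen and the ring oxygen. The reaction as drawn is `C/[N:8]=[N+:7](\C)[N-:6]C(=O)C(F)(F)F.C[C:4]#[C:9]c1ncco1>>C[N:8]1[N:7](C)[N:6](C(=O)C(F)(F)F)[C:9](c2ncco2)=[C:4]1C`. As drawn, from left to right, this step is a 1,3-dipolar cycloaddition of an azimine to an alkyne.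

Comparing the two sides of the drawing, two bonds form, N8-C4 and N6-C9. N8-N7 drops to a single bond, and C4-C9 drops to a double bond. The product holds a new five-membered ring. Two of its methyl-bearing atoms, N8 and C4, are neighbours, and so are C9 and N6, which carry the oxazole ring and the trifluoroacetyl group. Both of these groups stand unchanged in the product as drawn.

Several questions are open. Where along the path does the transition state lie? How high is it? Does the path pass through one stage or several? What do N8-C4 and N6-C9 look like on either side of the transition state? And what energy separates the two ends of the path?

Barriers are counted from the complex of the two partners; unless something else is named they are given in electronic energy, in the gas phase, at B3LYP-D3(BJ)/def2-SVP. By bond order is meant the Wiberg bond order in the IAO basis. At each point of the path, the eye goes to the two contacts N8-C4 and N6-C9, to the distance between their atoms and to their bond order. 2% into the stretch of the path in which the bonds change, the electronic energy at B3LYP-D3(BJ)/def2-SVP in the gas phase stands at 16.4 kcal/mol above the complex of the two partners; N8-C4 is 2.55 Å long (bond order 0.07), N6-C9 is 2.66 Å long (0.05).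

The next thing to locate is the top of the climb. The transition state comes at 41% of the stretch of the path in which the bonds change, and judged by how far the bond changes have come, the transition state is early. The reacting pair faces a barrier in electronic energy above the complex of the two partners at B3LYP-D3(BJ)/def2-SVP in the gas phase that comes to 24.4 kcal/mol. Beside it stands a barrier in electronic energy above the complex of the two partners at ωB97M-V/def2-TZVP//B3LYP-D3(BJ)/def2-SVP in the gas phase that comes to 27.2 kcal/mol. How many stages does the path contain? The path has a single stage.

The same two contacts now come into view again, on the far side of the saddle point. 51% into the stretch of the path in which the bonds change, the electronic energy at B3LYP-D3(BJ)/def2-SVP in the gas phase stands at 23.1 kcal/mol above the complex of the two partners; N8-C4 is 1.90 Å long (bond order 0.56), N6-C9 is 2.21 Å long (0.33). At 51% of that stretch the path is not yet at its end: the energy there lies 66.1 kcal/mol above the minimum at the product end of the path. The calculation gives a reaction energy in electronic energy between the minima at the two ends of the path at B3LYP-D3(BJ)/def2-SVP in the gas phase that comes to -43.0 kcal/mol.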